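The reaction as drawn is `C(=O)(c1ccccc1)N(c1cc(N)cc([c:9]1)Cc1ccccc1)C[CH:2]=[CH2:7]>>c1ccccc1C(=O)N1c2cc(cc([c:9]2[C@@H:2]([CH2:7])C1)Cc1ccccc1)N`. C9 is the ring carbon that carries the unpaired electron and bears no hydrogen. One of its ring neighbours bears the benzyl group, and the other bears the amide nitrogen. That nitrogen also carries the benzoyl group and the allyl group. An amino group sits on the ring carbon opposite C9. In the allyl group, C2 is the inner alkene carbon, joined to the methylene carbon on nitrogen, and C7 is the terminal carbon.

The step is an attack of an aryl radical on an allyl group that makes a five-membered ring.

Which bonds change? C2-C9 forms, and C7-C2 drops to a single bond. The new ring in the product has five members, one of them the amide nitrogen. C7 stands outside that ring as a methylene group, and the unpaired electron now sits there.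

How long is C2-C9 in the transition state, and what length does C7-C2 have there? The computation gives C2-C9 measuring 2.32 Å at the saddle point, alongside C7-C2 measuring 1.34 Å at the saddle point. Beside these stands C7-C2 measuring 1.32 Å at the reactant end of the path. Then come C2-C9 measuring 1.53 Å at the end of the path and C7-C2 measuring 1.48 Å in the path's last minimum.

How large is the barrier, and where does the step finish? For the energies, the scale is gas-phase free energy (298 K and 1 atm, low modes after Grimme), from the starting minimum. Behind geometries and energies stands OrbMol v2 (a neural network potential). The closure of the ring has a barrier of 2.3 kcal/mol. For the whole step there is a -34.1 kcal/mol reaction energy between the minima at either end. One initial conformer lies behind the barrier. The potential aims to copy ωB97M-V/def2-TZVPD.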